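A: In `FC(F)/[CH:4]=[CH:3]/[CH:9]=[CH:8]/CCCC[CH:5]=[CH2:6]>>FC(F)[C@H:4]1[CH2:6][C@H:5]2CCCC[C@H:8]2[CH:9]=[CH:3]1`, C4 carries a difluoromethyl group and C8 carries a chain of four methylene carbons that ends at C5. C3 and C9 each carry one hydrogen and sit between C4 and C8. C5 carries one hydrogen and links the chain to C6, a bare methylene end.

B: Which bonds have to change in the drawing?

A: Two bonds form, C8-C5 and C4-C6. C9-C3 rises to a double bond, while C8-C9, C3-C4 and C5-C6 drop to single bonds.

A: The step drawn here, read from left to right, is an intramolecular Diels-Alder reaction.

B: Tell me what the forecaster made of those groups.

A: The forecaster reasoned that no strong pairing of donor and acceptor was present. It reasoned that the difluoromethyl group on C4 was mildly withdrawing and that C5-C6 was a plain unactivated alkene. The forecaster thought that the tether would reach the required geometry and that the barrier would still be that of an ordinary thermal reaction.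

B: Now the two new bonds.

A: The forecaster expected C4-C6 to be the more advanced bond at the transition state. It reasoned that C6 was the more accessible carbon and, probably mistakenly, that the group on C4 made C4 the more electrophilic terminus; a withdrawing group there usually makes the far terminus, C8, the more electrophilic one. C8-C5 should lag because of the tether and the greater substitution at C5.

B: That leaves the position of the transition state and the shape of the path.

A: The forecaster expected a central transition state, and it expected one stage with no intermediate.

B: Then to the calculation. Which conventions apply?

A: Energies are given in electronic energy at B3LYP-D3(BJ)/def2-SVP in the gas phase, unless something else is named, and a barrier is counted from the minimum at the reactant end of the path. Bond orders are Wiberg bond orders in the IAO basis and charges are IAO charges.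

B: Where do C8-C5 and C4-C6 stand near the start of the stretch?

A: 3% into the stretch of the path in which the bonds change, the electronic energy at B3LYP-D3(BJ)/def2-SVP in the gas phase stands at 5.8 kcal/mol above the minimum at the reactant end of the path; C8-C5 is 2.72 Å long (bond order 0.05), C4-C6 is 2.73 Å long (0.06).

B: How high is the barrier?

A: The calculation gives a barrier of 13.4 kcal/mol in electronic energy above the minimum at the reactant end of the path at B3LYP-D3(BJ)/def2-SVP in the gas phase. Beside it stands a barrier of 18.7 kcal/mol in electronic energy above the minimum at the reactant end of the path at ωB97M-V/def2-TZVP//B3LYP-D3(BJ)/def2-SVP in the gas phase. The blind forecast of 27.0 kcal/mol for the barrier in electronic energy above the minimum at the reactant end of the path at B3LYP-D3(BJ)/def2-SVP in the gas phase was 13.6 kcal/mol too high.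

B: Where does the transition state lie?

A: The transition state comes at 46% of the stretch of the path in which the bonds change. The blind forecast that the transition state would be central does not hold: judged by how far the bond changes have come, the transition state is early.

B: And do the bonds change together or one after the other?

A: The forecast that C4-C6 would change before C8-C5 along the path does not hold: along the path C4-C6 and C8-C5 change together. At the transition state, C4-C6 and C8-C5 are about equally far along. For the two bonds in turn, C4-C6 is half changed at 55% of the stretch of the path in which the bonds change, and C8-C5 is half changed at 57% of that stretch.

B: How many stages does the path run in?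

A: The blind forecast that the path would run in one stage holds: the path runs in one stage.

B: Where do C8-C5 and C4-C6 stand further along?

A: 74% into the stretch of the path in which the bonds change, the electronic energy at B3LYP-D3(BJ)/def2-SVP in the gas phase stands at 1.6 kcal/mol below the minimum at the reactant end of the path; C8-C5 is 1.99 Å long (bond order 0.73), C4-C6 is 1.95 Å long (0.77). The point at 74% of that stretch is not the path's end: its energy stands 40.4 kcal/mol above the minimum at the product end of the path. The step as a whole has a -42.0 kcal/mol reaction energy in electronic energy between the minima at the two ends of the path at B3LYP-D3(BJ)/def2-SVP in the gas phase.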